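`O=C(C(F)(F)F)[C:2]#[N+:8][S-:7].COC(=O)[C:1]#[C:6]C(F)(F)F`

The carbon C2 of `O=C(C(F)(F)F)[C:2]#[N+:8][S-:7]` carries a trifluoroacetyl group: a ketone carbonyl carbon is bonded directly to C2, and that carbonyl carbon bears a trifluoromethyl group. As drawn, C2 is triply bonded to N8, and N8 is singly bonded to the terminal sulfur S7, which carries no further group. N8 has a formal positive charge and S7 a formal negative charge, so this reactant is a three-atom chain with C2 and S7 as its ends. The other reactant, `COC(=O)[C:1]#[C:6]C(F)(F)F`, has a carbon-carbon triple bond between C1 and C6. C1 bears a methyl ester group, joined through its carbonyl carbon, and C6 bears a trifluoromethyl group. Neither C1 nor C6 carries a hydrogen atom. In the same step, C2-C1 forms, joining the carbon end of the chain to the ester-bearing carbon, and S7-C6 forms, joining the sulfur end to the carbon with the trifluoromethyl group. The triple bonds C2-N8 and C1-C6 of the reactants stand in the product as ring bonds. The product, `COC(=O)[c:1]1[c:2](C(=O)C(F)(F)F)[n:8][s:7][c:6]1C(F)(F)F`, is an isothiazole, a five-membered ring of three carbons, one nitrogen and one sulfur. Around this ring the atoms run C1, C2, N8, S7, C6, and the nitrogen-sulfur link of the chain remains as the bond between N8 and S7. The methyl ester group stays on C1, the trifluoroacetyl group on C2 and the trifluoromethyl group on C6. In the product, C1 therefore stands between the two ring carbons that bear the fluorinated groups, and the ring nitrogen and sulfur lie side by side on the far side of the ring from C1. This reaction's class has a card, which rests on 39 reactions of our own computing; each is, as drawn, a 1,3-dipolar cycloaddition of a nitrile sulfide to an alkyne, and has a path that joins its two ends; all of them pair a nitrile sulfide with an internal alkyne, and vary in the group on the nitrile sulfide's carbon and in the group on the beta carbon of the alkynoate. At ωB97M-V/def2-TZVP//B3LYP-D3(BJ)/def2-SVP in the gas phase, all energies are electronic; a barrier counts from the separated molecules. The card's barriers have a median of 5.6 kcal/mol; eight of ten lie between 2.6 kcal/mol and 9.3 kcal/mol. With each member left out in turn, the median of the others misses its barrier by 2.5 kcal/mol on the mean and comes within two kcal/mol for 44% of them. Made without this reaction, the estimate is 5.9 kcal/mol. Its calculated barrier is 3.1 kcal/mol. Against the card's middle eight tenths this barrier lies inside the span. The estimate came out 2.8 kcal/mol too high, a miss about as large as the card's mean error of 2.5 kcal/mol. At the saddle point, for C2-C1 eight of ten of the card's reactions have 2.30 Å to 2.51 Å, the card estimates 2.42 Å, and the calculation gives 2.41 Å; for S7-C6 eight of ten of the card's reactions have 2.61 Å to 2.88 Å, the card estimates 2.70 Å, and the calculation gives 2.72 Å. The saddle point is early, judged by how far the bond changes have come.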